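Let us get the step on the board: `c1cc([C:7]2=[CH:4][CH2:3][S:6][CH:8]=[CH:9]2)co1>>c1cc(/[C:7](=[CH:9]/[CH:8]=[S:6])[CH:4]=[CH2:3])co1`. One bond goes outright: S6-C3 breaks. Around that loss the remaining chain of atoms rewrites its bonds. S6-C8 rises to a double bond, C3-C4 rises to a double bond, and C7-C9 rises to a double bond. Meanwhile C4-C7 drops to a single bond, and C9-C8 drops to a single bond. No pair of atoms that stand apart on the left is joined on the right. The sulfur ring on the left has six members, the furan ring is drawn unchanged on both sides, and the open chain on the right carries a methylene end and a sulfur end.

The step drawn here, read from left to right, is a six-electron ring opening of a 2H-thiopyran, in which the bond from sulfur to the saturated ring carbon breaks, to an open-chain thiocarbonyl compound with a cis middle double bond.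

What does it cost to reach the saddle point of this step? How does that cost read when we change the kind of energy we quote? And where does the path end, measured against where it began?

We need a convention before we write any energy down: unless the sentence names something else, read every energy as electronic energy at ωB97M-V/def2-TZVP on geometries from B3LYP-D3(BJ)/def2-SVP in the gas phase and every barrier as measured from the reactant at its lowest located minimum. On that footing the step has a barrier of 30.6 kcal/mol above the reactant at its lowest located minimum, in electronic energy at ωB97M-V/def2-TZVP//B3LYP-D3(BJ)/def2-SVP in the gas phase.

Now we walk through the kinds of energy, one at a time, starting from that bare electronic value. Zero-point energy comes in with a barrier of 29.3 kcal/mol above the reactant at its lowest located minimum, in electronic energy with zero-point energy at ωB97M-V/def2-TZVP//B3LYP-D3(BJ)/def2-SVP in the gas phase. Enthalpy comes next, with a barrier of 29.3 kcal/mol above the reactant at its lowest located minimum, in enthalpy at ωB97M-V/def2-TZVP//B3LYP-D3(BJ)/def2-SVP in the gas phase.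

Then we reach the quantity that enters a rate. It is the height that a molecule has to pay for at a given temperature, counted between the saddle point and the starting minimum.

Harmonic vibrations give a barrier of 29.3 kcal/mol above the reactant at its lowest located minimum, in free energy (harmonic, 1 atm) at ωB97M-V/def2-TZVP//B3LYP-D3(BJ)/def2-SVP in the gas phase. The treatment of the low modes brings us to a barrier of 29.3 kcal/mol above the reactant at its lowest located minimum, in free energy (low modes after Grimme, 1 atm) at ωB97M-V/def2-TZVP//B3LYP-D3(BJ)/def2-SVP in the gas phase. The standard state is the last dial on the board: the harmonic case has a barrier of 29.3 kcal/mol above the reactant at its lowest located minimum, in free energy (harmonic, 1 M) at ωB97M-V/def2-TZVP//B3LYP-D3(BJ)/def2-SVP in the gas phase, and the Grimme case has a barrier of 29.3 kcal/mol above the reactant at its lowest located minimum, in free energy (low modes after Grimme, 1 M) at ωB97M-V/def2-TZVP//B3LYP-D3(BJ)/def2-SVP in the gas phase.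

One shift closes this run: at B3LYP-D3(BJ)/def2-SVP in the gas phase, free energy (low modes after Grimme, 1 M) in place of electronic energy lowers the barrier, counted from the reactant at its lowest located minimum, by 1.3 kcal/mol.

From where do we count? This is one molecule, with no partner to separate from, but the path has an end on the reactant side, and that end is a starting point of its own. For our saddle point that start brings a barrier of 30.6 kcal/mol above the minimum at the reactant end of the path, in electronic energy at ωB97M-V/def2-TZVP//B3LYP-D3(BJ)/def2-SVP in the gas phase.

Where does the step lead? The path closes with a reaction energy that comes to 26.6 kcal/mol between the minima at the two ends of the path, in electronic energy at ωB97M-V/def2-TZVP//B3LYP-D3(BJ)/def2-SVP in the gas phase. We also have a reaction energy that comes to 20.7 kcal/mol between the minima at the two ends of the path, in electronic energy at B3LYP-D3(BJ)/def2-SVP in the gas phase.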